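Start at the reactant end of the path, every bond still as drawn: `C[C@H:1]1[CH:7]=[C:2](c2ccncc2)[O:6]1>>C/[CH:1]=[CH:7]/[C:2](c1ccncc1)=[O:6]`. As drawn, from left to right, this step is a four-electron ring opening of a 2H-oxete.

Note to self: read the reactant atom by atom. It has a four-membered ring of three carbons and one oxygen, with one double bond inside that ring. Going round, the ring atoms are C1, C7, C2 and O6, and O6 closes back onto C1. C1 is the saturated ring carbon. It carries the methyl group and one hydrogen, and the drawing gives it a defined configuration, so it is the stereocentre of the molecule. C7 carries one hydrogen beyond its two ring neighbours. C2 is double-bonded to C7 and single-bonded to O6, and its outside substituent is the pyridine ring, attached through the carbon opposite the pyridine nitrogen. O6 has two single bonds, one to C1 and one to C2, and carries no substituent. The pyridine atoms have no labels and stay as drawn.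

Now the other end. The product is an open-chain ketone: the methyl group on C1, a double bond between C1 and C7, then C2 as the carbonyl carbon, with O6 as its oxygen and the pyridine ring as its other substituent. The double bond is drawn trans, with the methyl group and C2 on opposite sides. The reactant has two rings and the product has one, the pyridine.

Bookkeeping for the four bonds that change. O6-C1 breaks, and it is the one bond that goes entirely. O6-C2 rises to a double bond. C7-C1 rises to a double bond. C2-C7 drops to a single bond. Nothing new forms between atoms that were unbonded in the reactant, and no hydrogen moves. C7 has a double bond at both ends of the path, with a different carbon neighbour each time. C1 ends up with three neighbours, the methyl carbon, its hydrogen and C7, and is a stereocentre no more. O6 ends up with C2 as its single neighbour. So the methyl group stands on C1, at one end of the breaking bond, and the pyridine ring stands on C2, the ring neighbour of O6 at the other side.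

How far a bond has come means the share that it has made of its change in Wiberg bond order between the path's two ends; energies are electronic, at B3LYP-D3(BJ)/def2-SVP, in the gas phase, counted from the minimum at the reactant end of the path. 23.2 kcal/mol up to the saddle point, -25.6 kcal/mol from end to end of the path. The saddle point has O6-C1 at 1.97 Å (bond order 0.51). The breaking bond has come 46% of its way at the saddle point; the 209 steps of its class computed alike show a median of 48%, eight of ten between 45% and 57%: this step lies at the lower edge of that span, within a point of its end. Up to a reaction energy of -27.6 kcal/mol, their median, these steps make up the more downhill half, with saddle points at a median of 48%; the other half at 50%: 2 points apart, the more downhill half the less far along, but step by step the tie is weak (a correlation of +0.23 between reaction energy and progress; under +0.50): in this class the two halves do not part clearly; this step is of the less downhill half. The 87 classes computed alike, cut in three by their median reaction energies: in the most downhill third (-107.9 kcal/mol to -31.5 kcal/mol) the classes' saddle points lie at a median of 27%, in the middle third at 39%, in the third at the uphill end (-9.5 kcal/mol to +39.7 kcal/mol) at 51%; this step's class, at -27.6 kcal/mol, is of the middle third; for related steps textbooks know this direction, the more downhill the earlier the saddle point, as the Hammond postulate. Within 9 points of the median of this step's class: there lie eight of ten or more of its steps, and so much a next step of the class has to allow for.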